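The forecaster could see the two structures and the bonds that change. It could see no number of the calculation: no energy, no length and no charge.

The step as drawn is `C/[N+:8]([CH2-:6])=[CH:9]\c1ccc(F)cc1.C[CH:4]=[CH2:7]>>C[N:8]1[CH2:6][CH2:7][C@H:4](C)[C@H:9]1c1ccc(F)cc1`. As drawn, from left to right, this step is a 1,3-dipolar cycloaddition of an azomethine ylide to an alkene. Partner A is `[CH2-:6]/[N+:8](C)=[CH:9]/c1ccc(F)cc1`, which bears C6, N8 and C9, and partner B is `[CH2:7]=[CH:4]C`, which bears C4 and C7.

What can be read off the drawing? In partner A, N8 carries a formal positive charge and C6 a formal negative one. N8 is joined to C9 by a double bond and also bears a methyl group, while C9 bears the fluorophenyl group. In partner B, C4 bears a methyl group and is joined by a double bond to C7, the terminal methylene carbon. C9-C4 forms and C6-C7 forms, which closes a five-membered ring of N8, C6, C7, C4 and C9. In the same step C9-N8 drops to a single bond, and C4-C7 drops to a single bond.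

How high should the climb be? The forecaster reasoned that partner A would be electron-rich and very reactive. It reasoned that partner B would be electron-rich too, and it expected only a moderate orbital match. The forecaster concluded that the barrier should be low.

What should the two distances be at the transition state? The forecaster expected C6-C7 to be the shorter of the two forming bonds. It reasoned that C6 and C7 would meet with the least resistance because neither would carry a substituent. It reasoned that the fluorophenyl group would make C9 less nucleophilic, and it expected the methyl group on C4 to add resistance at that pair. The C9-C4 distance should be distinctly longer.

What should the transition state look like? The forecaster reasoned that the new bonds would be strong and the step strongly downhill. That should push the transition state toward the reactant side, and the forecaster expected an early transition state.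

Now the energies. Here the level is B3LYP-D3(BJ)/def2-TZVP//B3LYP-D3(BJ)/def2-SVP in the gas phase, energies are told in electronic energy and a barrier is measured from the separated molecules, save where something else is named. The step as a whole comes with a reaction energy that comes to -61.5 kcal/mol in electronic energy between the separate, relaxed molecules of the two sides at B3LYP-D3(BJ)/def2-TZVP//B3LYP-D3(BJ)/def2-SVP in the gas phase. For the climb, the calculation gives a 4.2 kcal/mol barrier in electronic energy above the complex of the two partners at B3LYP-D3(BJ)/def2-TZVP//B3LYP-D3(BJ)/def2-SVP in the gas phase. The second starting point brings a -0.6 kcal/mol barrier in electronic energy above the separated molecules at B3LYP-D3(BJ)/def2-TZVP//B3LYP-D3(BJ)/def2-SVP in the gas phase. The blind forecast of 13.0 kcal/mol for the barrier in electronic energy above the separated molecules at B3LYP-D3(BJ)/def2-TZVP//B3LYP-D3(BJ)/def2-SVP in the gas phase lies 13.6 kcal/mol over the calculated value. The minus sign means that the saddle point lies below the separated molecules, which first bind to a complex 4.8 kcal/mol below them.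

What do the frontier orbitals of the two partners offer? The gap from the HOMO of partner A to the LUMO of partner B at B3LYP-D3(BJ)/def2-SVP, 4.8 eV, is smaller than the gap from the HOMO of partner B to the LUMO of partner A at B3LYP-D3(BJ)/def2-SVP, 5.9 eV.

Where do the reacting carbons stand at the saddle point? The saddle point treated here is the exo one, and its reacting atoms form a ring of five. The optimised structure has C9-C4 at 2.49 Å at the transition state. The forecast of 2.48 Å for C9-C4 is 0.01 Å shorter than the calculated value and counts as a hit. The same structure has C6-C7 at 2.42 Å. The forecast of 2.20 Å for C6-C7 is 0.22 Å shorter than the calculated value. In the finished ring the path arrives at C9-C4 at 1.55 Å at the product end of the path and C6-C7 at 1.55 Å.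

What motion carries the system across? The saddle point has a single imaginary frequency of 292i cm-1. C9-C4 makes up 37% of the stretching of the two forming bonds in the imaginary mode, and C6-C7 makes up 63% of the stretching of the two forming bonds in the imaginary mode.

The last question is the look of the transition state. The bond orders are of Wiberg's kind, in the IAO basis and the charges are IAO charges, at B3LYP-D3(BJ)/def2-SVP. On the movement of charge, partner A has given up 0.10 e of charge at the transition state, and partner B has taken up 0.10 e of charge at the transition state. The new bonds show a C9-C4 bond order of 0.22 at the transition state and a C6-C7 bond order of 0.27. Inside the partners one finds a C9-N8 bond order of 1.27, a C6-N8 bond order of 1.32 and a C4-C7 bond order of 1.67. C9-C4 stands at 20% of its change in bond order, and C6-C7 stands at 25% of its change in bond order. On average the two forming bonds stand at 22% of their change in bond order. The blind forecast that the transition state would be early holds: the transition state is early. With the geometries unchanged, a better level, ωB97M-V/def2-TZVP, gives this step a reaction energy of -76.5 kcal/mol.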